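Start from the drawing: `Fc1cccc(-c2ccc3[c:8]([C:5](=[O:6])[O-:1])[n:9][o:10][c:3]3c2)c1>>[O:6]=[C:5]=[O:1].Fc1cccc(-c2ccc([C:8]#[N:9])[c:3]([O-:10])c2)c1`. C8 is a ring carbon carrying the carboxylate, which is C5 with O1 and O6, and nothing but C5-C8 ties that group to the ring. C8 is also bonded to N9, N9 to O10, and O10 to C3 of the benzene ring. A fluorophenyl group sits on that same benzene ring, on a carbon with no label, so it is not one of the reacting atoms.

Right side: carbon dioxide, `[O:6]=[C:5]=[O:1]`, and the phenoxide `[N:9]#[C:8]c1ccc(-c2cccc(F)c2)c[c:3]1[O-:10]`, where C8 and N9 make up the cyano group and O10 stands on C3 as the oxygen with the negative charge. On the left that charge is drawn on O1. Two bonds break, C5-C8 and N9-O10, and none forms. O1-C5 rises to a double bond, and C8-N9 to a triple bond.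

The step drawn here, read from left to right, is a Kemp decarboxylation, in which a 1,2-benzisoxazole-3-carboxylate loses carbon dioxide as the N-O bond breaks, drawn as one step.

Open points: how many stages does the path have, how stretched are the two breaking bonds at the saddle point, and which of them has come further? How high is the climb, and where does the step end?

Stages: along the path the bonds change in one stage.

Lengths next. The reactant has a C5-C8 distance of 1.53 Å at the reactant end of the path and an N9-O10 distance of 1.40 Å. The optimised saddle point has 1.81 Å for C5-C8 and 2.13 Å for N9-O10 at the transition state.

Convention for everything on bond change: the charges are IAO charges and the bond orders are of Wiberg's kind, in the IAO basis, at B3LYP-D3(BJ)/ma-def2-SVP (with p functions on hydrogen).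

Now the comparison of the two breaking bonds. The bond order of C5-C8 at the transition state, 0.50, is larger than that of N9-O10, 0.35. In terms of progress, C5-C8 has made 45% of its change in bond order at the transition state, while N9-O10 has made 67% of its change in bond order. Along the path C5-C8 lags behind N9-O10. The pair of them comes out with a synchronicity of 0.81 at the transition state.

Where between the two ends does this saddle point stand? On average the two breaking bonds stand at 56% of their change in bond order at the transition state, and this is a central transition state.

What about the bonds around the two that break? The saddle point has C8-N9 with a bond order of 2.14 at the transition state and O10-C3 with a bond order of 1.35.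

Has O10 started to take on the negative charge at this stage? The calculation has O10 with a charge of -0.21 e at the reactant end of the path and O10 with a charge of -0.52 e at the transition state. Its neighbour shows N9 with a charge of -0.16 e at the reactant end of the path and N9 with a charge of -0.22 e at the transition state.

On to the climb. Unless the sentence names something else, read every energy as electronic energy at ωB97X-D/def2-TZVP on geometries from B3LYP-D3(BJ)/ma-def2-SVP (with p functions on hydrogen) in a conductor-like polarizable continuum model of acetonitrile and every barrier as measured from the minimum at the reactant end of the path; the geometries were optimised in that medium too. One set of structures, the saddle point and the minima on both sides as optimised at B3LYP-D3(BJ)/ma-def2-SVP (with p functions on hydrogen), gives a barrier in electronic energy above the minimum at the reactant end of the path in a conductor-like polarizable continuum model of acetonitrile of 20.6 kcal/mol at B3LYP-D3(BJ)/ma-def2-SVP (with p functions on hydrogen), 29.3 kcal/mol at M06-2X/def2-TZVP, 24.7 kcal/mol at PBE0-D3(BJ)/def2-TZVP, 28.2 kcal/mol at ωB97M-V/def2-TZVP and 26.8 kcal/mol at ωB97X-D/def2-TZVP.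

What does the surrounding medium do to the barrier? The barrier, counted from the reactant at its lowest located minimum, rises by 12.8 kcal/mol on the way from the gas phase into a conductor-like polarizable continuum model of acetonitrile, at B3LYP-D3(BJ)/ma-def2-SVP (with p functions on hydrogen), both on the geometries optimised in a conductor-like polarizable continuum model of acetonitrile, in electronic energy.

And the far end of the path? The step closes with a -25.6 kcal/mol reaction energy between the minima at the two ends of the path, in electronic energy at ωB97X-D/def2-TZVP//B3LYP-D3(BJ)/ma-def2-SVP (with p functions on hydrogen) in a conductor-like polarizable continuum model of acetonitrile.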